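Student: How high is the barrier of this step, when so many different numbers can be quoted for it?

Tutor: Start with the structures: `[CH2:9]=[CH:2][CH:4]=[CH2:8].C/[N:6]=[CH:5]/C1OCCO1>>C[N:6]1[CH2:8][CH:4]=[CH:2][CH2:9][C@@H:5]1C1OCCO1`. The two ends of the diene, C8 and C9, are plain methylene groups. In the other partner, C5 carries a hydrogen and a dioxolane ring, and N6 carries a methyl group. C9-C5 and C8-N6 are the new bonds, and the ring of the product holds six atoms. C2-C4 rises to a double bond, while C9-C2, C4-C8 and C5-N6 each drop to a single bond.

The step drawn here, read from left to right, is a hetero-Diels-Alder reaction of a diene with a heterodienophile.

From these structures the forecaster reasoned that an imine with no electron-withdrawing activation would be a poor dienophile. It expected a barrier close to what a plain alkene gives with butadiene. The forecaster judged that the nitrogen lone pair would offer little help. For the whole step, the expectation was a moderately exothermic change. The forecaster reasoned that a carbon-nitrogen pi bond would be comparatively strong and a new carbon-nitrogen sigma bond weaker than a carbon-carbon one. It expected some repulsion between the amine lone pair and the acetal oxygens.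

Now to the numbers. From here on, unless the sentence names something else, read every energy as electronic energy at ωB97M-V/def2-TZVP on geometries from B3LYP-D3(BJ)/def2-SVP in the gas phase and every barrier as measured from the separated molecules. This step's numbers are for its endo transition state, which lies above the exo one. The calculation arrives at a barrier of 25.8 kcal/mol in electronic energy above the separated molecules at ωB97M-V/def2-TZVP//B3LYP-D3(BJ)/def2-SVP in the gas phase. The blind forecast of 27.0 kcal/mol for the barrier in electronic energy above the separated molecules at ωB97M-V/def2-TZVP//B3LYP-D3(BJ)/def2-SVP in the gas phase lies 1.2 kcal/mol over the calculated value and counts as a hit.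

That is one number among several for the same saddle point, so take the kinds of energy in turn. Zero-point energy is the vibrational energy that a molecule keeps even at absolute zero. With it in place, the step shows a barrier of 28.2 kcal/mol in electronic energy with zero-point energy above the separated molecules at ωB97M-V/def2-TZVP//B3LYP-D3(BJ)/def2-SVP in the gas phase. Enthalpy brings a barrier of 26.9 kcal/mol in enthalpy above the separated molecules at ωB97M-V/def2-TZVP//B3LYP-D3(BJ)/def2-SVP in the gas phase. Free energy then brings a barrier of 42.0 kcal/mol in free energy (harmonic, 1 atm) above the separated molecules at ωB97M-V/def2-TZVP//B3LYP-D3(BJ)/def2-SVP in the gas phase. The Grimme treatment of the low modes gives a barrier of 41.9 kcal/mol in free energy (low modes after Grimme, 1 atm) above the separated molecules at ωB97M-V/def2-TZVP//B3LYP-D3(BJ)/def2-SVP in the gas phase. The molar standard state gives a barrier of 40.0 kcal/mol in free energy (low modes after Grimme, 1 M) above the separated molecules at ωB97M-V/def2-TZVP//B3LYP-D3(BJ)/def2-SVP in the gas phase.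

So far every count began at the separated molecules. The minimum at the reactant end of the path offers a second starting point. From there the climb comes to a barrier of 26.3 kcal/mol in electronic energy above the complex of the two partners at ωB97M-V/def2-TZVP//B3LYP-D3(BJ)/def2-SVP in the gas phase. The free-energy count from the same start gives a barrier of 30.4 kcal/mol in free energy (low modes after Grimme, 1 M) above the complex of the two partners at ωB97M-V/def2-TZVP//B3LYP-D3(BJ)/def2-SVP in the gas phase. Counted from the complex of the two partners the barrier in electronic energy at B3LYP-D3(BJ)/def2-SVP in the gas phase is 2.5 kcal/mol higher than counted from the separated molecules. The depth of the complex is no sharp number here: in a double-zeta basis close partners borrow each other's basis functions, and that lowers both the complex and the transition state by a few kcal/mol against the separated molecules.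

Now to where the step leads. The path shows a reaction energy that comes to -31.4 kcal/mol in electronic energy between the minima at the two ends of the path at ωB97M-V/def2-TZVP//B3LYP-D3(BJ)/def2-SVP in the gas phase. The geometry method shows a reaction energy that comes to -31.5 kcal/mol in electronic energy between the minima at the two ends of the path at B3LYP-D3(BJ)/def2-SVP in the gas phase. The two sides show a reaction energy that comes to -35.5 kcal/mol in electronic energy between the separate, relaxed molecules of the two sides at ωB97M-V/def2-TZVP//B3LYP-D3(BJ)/def2-SVP in the gas phase. On the energy of the whole step, the blind forecast of -28.0 kcal/mol for the reaction energy in electronic energy between the separate, relaxed molecules of the two sides at ωB97M-V/def2-TZVP//B3LYP-D3(BJ)/def2-SVP in the gas phase lies 7.5 kcal/mol over the calculated value.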